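What does the transition state of the step `[nH]1c(N)c(c(NC(c2ccc(cc2)-[c:8]2[n:7][n:9][c:2]([n:4][n:5]2)C)=O)n1)/N=N/c1ccncc1.O(C)[CH:11]=[CH2:1]>>c1c(ccc(C(=O)Nc2n[nH]c(N)c2/N=N/c2ccncc2)c1)[C@@:8]12[CH2:1][C@@H:11]([C@:2]([N:9]=[N:7]2)([N:4]=[N:5]1)C)OC` look like, and how high is its barrier?

In the substrate, the six-membered ring holds four nitrogens and two carbons. C2 carries a methyl group, and C8 carries a benzene ring with an amide group in its para position. In the methyl vinyl ether, C11 carries the methoxy group and one hydrogen, and C1 is the methylene end with two hydrogens. This is a cycloaddition of an alkene to a tetrazine, as far as the bicycle that still holds nitrogen.

Two bonds form. C8-C1 joins the methylene end to the ring carbon that bears the benzene ring, and C2-C11 joins the carbon with the methoxy group to the ring carbon with the methyl group. The two new bonds therefore join unlike pairs of atoms. Comparing the drawn sides, C1-C11 falls to a single bond, and C2-N4, C2-N9, N5-C8 and C8-N7 drop to single bonds. N4-N5 and N7-N9 rise to double bonds.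

In what comes next, Wiberg bond orders and charges are those of GFN2-xTB. Are the two forming bonds equal in length at the saddle point, or has one come further? How far have the bonds of the ring and of the alkene changed there? Which partner gives electrons? The origin of energies and structures is a neural network potential named OrbMol v2. The potential imitates ωB97M-V with def2-TZVPD. Energies and geometries both carry a correction from a small network trained on similar steps at the potential's target DFT level.

The calculation finds that C8-C1 in the transition state, 1.99 Å, is shorter than C2-C11, 2.20 Å. The computed structure has C8-C1 with a bond order of 0.41 in the transition structure and C2-C11 with a bond order of 0.26. For the alkene carbons, the same structure has C1-C11 with a bond order of 1.43. On the C8 side of the ring, the saddle point has N5-C8 with a bond order of 1.17 and C8-N7 with a bond order of 1.18. On the C2 side, it has C2-N4 with a bond order of 1.24 and C2-N9 with a bond order of 1.24. Between the nitrogens, the saddle point has N4-N5 with a bond order of 1.56 and N7-N9 with a bond order of 1.54.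

As for the electrons, the methyl vinyl ether has given up electron density at the saddle point, and the substrate has taken up electron density at the saddle point.

How large is the barrier, and where does the step come out? Throughout, the measure is gas-phase electronic energy, from the separated molecules. The calculation assigns the step a 15.6 kcal/mol barrier. The step as a whole has a -16.9 kcal/mol reaction energy, between the separated, relaxed molecules of the two sides. One starting conformer lies behind the barrier.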